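What happens to the bonds in each of the two reactions below, and what does the calculation give for each of them, one beside the other?

`[NH:4]=[CH2:7].C/C(O)=[N:3]\[CH:5]=O>>C/C(O)=[N:3]/[CH2:7][NH:4][CH:5]=O` is the first reaction, and `C[CH:2]1[O:6][N:8]1C(=O)O>>C/[CH:2]=[N+:8](/C(=O)O)[O-:6]` is the second reaction.

Begin with the first reaction. Two molecules go in. One is `[NH:4]=[CH2:7]`: a carbon-nitrogen double bond with a methylene end at C7 and a nitrogen end at N4, and N4 carries one hydrogen. The other is `C/C(O)=[N:3]\[CH:5]=O`, a short chain built around N3. N3 is doubly bonded to a carbon that bears a methyl group and a hydroxyl group, and it is singly bonded to C5, the carbon of a formyl group. The formyl group therefore hangs on nitrogen at the start.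

Now compare the left side with the right side of the drawing. C7-N3 forms, which ties the methylene carbon to the nitrogen of the other molecule. N4-C5 forms, which gives the formyl group a new nitrogen. C5-N3 breaks, which takes the formyl group off its old nitrogen. C7-N4 drops to a single bond. Two bonds form, then, one breaks, and one changes its order. The four atoms N3, C5, N4 and C7 are the reacting atoms, and at the transition state they form a ring of four atoms.

On the right stands `C/C(O)=[N:3]/[CH2:7][NH:4][CH:5]=O`. What is new there is a chain in which the methylene carbon C7 lies between N3 and N4, and N4 carries the formyl group. N3 keeps its double bond to the carbon with the methyl and hydroxyl groups, and that carbon keeps both of its groups. The formyl group comes through whole: C5 keeps its oxygen and its hydrogen and swaps one nitrogen for the other. N4 keeps its hydrogen. Read as a whole, the unit of C7 and N4 has entered the old link between N3 and C5.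

The level is ωB97M-V/def2-TZVP on geometries from B3LYP-D3(BJ)/def2-SVP in the gas phase throughout; the first reaction's barriers are counted from the separated molecules, the second's from the minimum at the reactant end of the path. Temperature 298.15 K; zero-point and thermal terms from a frequency calculation at B3LYP-D3(BJ)/def2-SVP. From electronic energy to free energy, the first reaction's barrier in kcal/mol reads 42.3 (electronic energy), 44.0 (zero-point energy added), 42.8 (enthalpy), 56.3 (free energy, harmonic, 1 atm), 54.3 (free energy, low modes after Grimme, 1 M).

Now the second reaction. One molecule goes in, `C[CH:2]1[O:6][N:8]1C(=O)O`. It holds a ring of three atoms: C2, O6 and N8. C2 carries a methyl group and one hydrogen, O6 links C2 to N8, and N8 carries a carboxyl group, a carbon with one double-bonded oxygen and one hydroxyl group.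

C2-O6 breaks, and the ring opens. C2-N8 rises to a double bond. O6 stays attached to N8 and ends up bonded to that atom alone. Here no new link appears between atoms that were apart: the three ring atoms were all bonded to each other at the start, and two of the three links remain. The reacting atoms are these same three, and at the transition state they form a ring of three atoms.

On the right stands `C/[CH:2]=[N+:8](/C(=O)O)[O-:6]`. The ring is gone and the molecule is open. C2, with its methyl group and its hydrogen, is doubly bonded to N8, and N8 also carries the carboxyl group and O6. The left side of the drawing has no formal charges, whereas the right side has a formal plus charge on N8 and a formal minus charge on O6. The methyl group and the carboxyl group come through untouched. What is there at the end that was not there at the start is a carbon-nitrogen double bond and a pair of formal charges on neighbouring atoms.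

The barrier of the second reaction, kind by kind, in kcal/mol: 41.8 (electronic energy), 40.2 (with zero-point energy), 40.2 (enthalpy), 40.5 (free energy, harmonic, 1 atm), 40.2 (free energy, low modes after Grimme, 1 M).

Moving the standard state from 1 atm to 1 M lowers the free-energy barrier by 1.9 kcal/mol at 298.15 K (RT ln 24.46) where two molecules become one saddle point, as in the first reaction, and leaves it as it is where one species goes in, as in the second reaction. Apart from the standard state, the last step moves the first reaction's barrier by about -0.1 and the second's by about -0.2 kcal/mol: the low modes' treatment after Grimme.

Side by side, two molecules go into the first reaction, one into the second reaction; in neither is a hydrogen among the atoms whose bonds form or break. Read off the drawings, each reaction ends in one molecule. Each has nitrogen among its reacting atoms, and each product holds a carbon-nitrogen double bond. Each reaction carries a methyl group and a carbonyl group through the change: the formyl group in the first reaction and the carboxyl group in the second reaction. The two part ways in their bonds. In the first reaction two bonds form and one breaks, while in the second reaction one bond breaks and the rest of the change lies in bonds already present. The formal charges belong to the product of the second reaction, and the drawn ring belongs to the reactant of the second reaction. The ring of reacting atoms at the transition state has four atoms in the first reaction and three atoms in the second reaction.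

Across the exchange of partners between two molecules and the opening of the three-membered ring, the two barriers, within 1.0 kcal/mol of each other in electronic energy, lie 14.1 kcal/mol apart in free energy (low modes after Grimme, 1 M), the first reaction's the higher.

Two molecules meet in the first reaction, and a single ring opens in the second reaction.

Zero-point energy changes the first reaction's barrier less the second's by +3.3, the step to enthalpy by -1.2, the step to free energy by +13.2 and the last step by -1.7 kcal/mol: +13.6 kcal/mol in all, from +0.5 kcal/mol in electronic energy to +14.1 kcal/mol in free energy (low modes after Grimme, 1 M); a plus raises the first reaction's barrier against the second's.

No other step moves the gap as far as the step to free energy does; what the step to free energy gives, the last step takes back in part.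

For two molecules going in on one side and one ring on the other, from enthalpy to free energy (harmonic, 1 atm) the first reaction's barrier shifts by +13.5 and the second reaction's by +0.3 kcal/mol; 13.2 kcal/mol lies between the two steps, and the higher one is the first reaction's.

The two molecules of the first reaction are one structure at the saddle point. The first reaction: translation +10.5, rotation +4.8, vibrations -1.8 kcal/mol: together the step of +13.5 kcal/mol from enthalpy to free energy (harmonic, 1 atm).

In the second reaction, one molecule is still one structure at its saddle point. Of the second reaction's step of +0.3 kcal/mol from enthalpy to free energy (harmonic, 1 atm), translation gives 0.0, rotation 0.0, the vibrations +0.3 kcal/mol.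

With the two-molecule drawing beside the one-molecule drawing, translation and rotation, the motion of whole molecules, move the first reaction's barrier by +15.3 and the second reaction's by 0.0 kcal/mol: in the first reaction the vibrations give back a part of what the lost motion costs.

In the pair drawn above, the step from enthalpy to free energy is the higher for the reaction from two molecules, as in 100 of 100 pairs of this kind.

Where two molecules must meet, the saddle point has less freedom of motion than the separate molecules; the entropy lost, times the temperature, adds to the free-energy barrier.

Taking each reaction on its own, the step that moves the barrier most is the step from enthalpy to free energy (harmonic, 1 atm) in the first reaction (+13.5 kcal/mol) and the step from electronic energy to electronic energy with zero-point energy in the second (-1.6 kcal/mol).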